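Take the step with nothing but the drawing in front of you: `CNC(=O)[C:11](=[CH:3]/[CH:1]=[CH2:2])/[CH:4]=[CH:9]\[CH3:10]>>CNC(=O)[C:11](/[CH:3]=[CH:1]\[CH3:2])=[CH:4]/[CH:9]=[CH2:10]`. The forecaster pictured a hydrogen travelling along a conjugated chain, from one end of the molecule to the other.

Now read the left side with me. H10 sits on C10, a methyl carbon at one end of the chain, and C2 is the methylene carbon at the other end. Between them lie C9, C4, C11, C3 and C1, with double bonds at C9-C4, C11-C3 and C1-C2, and the amide group hangs on C11. Which bonds change? H10-C2 forms and H10-C10 breaks. Along the chain, C10-C9, C4-C11 and C3-C1 each rise to a double bond, while C9-C4, C11-C3 and C1-C2 each drop to a single bond. The step drawn here, read from left to right, is a [1,7]-sigmatropic hydrogen shift.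

Compare the two sides and you see the same plain structure, with the methyl end and the methylene end swapping roles. What did the forecaster make of that? The forecaster reasoned that a step with identical sides would have to be symmetric between C10 and C2. The forecaster concluded that the transition state would be central. It expected H10 to stand equally distant from both carbons, with one shared value for the two distances.

And the height of the barrier? The forecaster reasoned that the chain would have to coil into a helix for H10 to bridge its two ends. It assumed that this coiled form would lie above the extended lowest form of the reactant. It reasoned that this cost would belong to the barrier. The amide group on C11 should neither greatly lower the barrier nor greatly raise it.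

Now turn to the calculation, and begin with the energies. Barriers are counted from the reactant at its lowest located minimum; unless something else is named they are given in electronic energy, in the gas phase, at ωB97X-D/def2-TZVP//B3LYP-D3(BJ)/def2-SVP. For the overall step you get a 0.0 kcal/mol reaction energy in electronic energy between the separate, relaxed molecules of the two sides at ωB97X-D/def2-TZVP//B3LYP-D3(BJ)/def2-SVP in the gas phase. How high is the climb between the two ends? The calculation arrives at a barrier in electronic energy above the reactant at its lowest located minimum at ωB97X-D/def2-TZVP//B3LYP-D3(BJ)/def2-SVP in the gas phase that comes to 28.2 kcal/mol. The blind forecast of 26.0 kcal/mol for the barrier in electronic energy above the reactant at its lowest located minimum at ωB97X-D/def2-TZVP//B3LYP-D3(BJ)/def2-SVP in the gas phase was 2.2 kcal/mol too low. And what does the course of the step look like? The path runs in one stage.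

Where does H10 stand at the top? Begin on the side it leaves, with an H10-C10 distance of 1.11 Å at the reactant end of the path. The saddle point has an H10-C10 distance of 1.38 Å at the transition state. The forecast of 1.43 Å for H10-C10 was 0.05 Å too long, which counts as a hit. Now look at the side it reaches, where the optimised structure has an H10-C2 distance of 1.36 Å. The forecast of 1.43 Å for H10-C2 was 0.07 Å too long, which counts as a hit. At the close of the path stands an H10-C2 distance of 1.11 Å at the product end of the path. Put the two saddle-point distances side by side: H10-C2 at the transition state, 1.36 Å, and H10-C10, 1.38 Å, are about the same.

Next, the electrons, and a word on the terms you are about to meet: bond orders are Wiberg bond orders in the IAO basis and charges are IAO charges, at B3LYP-D3(BJ)/def2-SVP. On C10 you find a charge of -0.39 e on C10 at the reactant end of the path and a charge of -0.33 e on C10 at the transition state. On C2 the pair is a charge of -0.27 e on C2 at the reactant end of the path and a charge of -0.33 e on C2 at the transition state. H10 itself carries a charge of 0.14 e on H10 at the reactant end of the path and a charge of 0.16 e on H10 at the transition state.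

Walk along the chain at the saddle point, starting from C10. There you meet a bond order of 1.36 for C10-C9 and a bond order of 1.47 for C9-C4. The middle of the chain has a bond order of 1.37 for C4-C11 and a bond order of 1.38 for C11-C3. The stretch toward C2 has a bond order of 1.45 for C3-C1 and a bond order of 1.36 for C1-C2.

How far have the two bonds to H10 come? The calculation has a bond order of 0.45 for H10-C10 and a bond order of 0.46 for H10-C2. H10-C10 has made 52% of its change in bond order, and H10-C2 has made 49% of its change in bond order. On average the two forming and breaking bonds stand at 51% of their change in bond order, and the step has a synchronicity of 0.97 at the transition state. At the transition state, H10-C10 and H10-C2 are about equally far along. The blind forecast that the transition state would be central holds: this is a central transition state.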